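`FC(F)(F)[C@H:5]([CH2:9][CH:2]=[CH2:4])[CH:7]=[CH2:3]>>FC(F)(F)/[CH:5]=[CH:7]/[CH2:3][CH2:4][CH:2]=[CH2:9]`

`CC(C)[C@@H:5]([CH2:9][CH:2]=[CH2:4])[CH:7]=[CH2:3]>>CC(C)/[CH:5]=[CH:7]/[CH2:3][CH2:4][CH:2]=[CH2:9]`

Taken from left to right as drawn, the one reaction is a Cope rearrangement and so is the other.

One group on C5 is what separates the two structures: a trifluoromethyl group in the trifluoromethyl member, an isopropyl group in the isopropyl member. The left-hand side of each reaction is an open-chain diene whose labelled carbons run C4, C2, C9, C5, C7, C3, with a double bond at either end of that chain and the group as a branch at C5. The right-hand side is again an open-chain diene, its labelled carbons now running C9, C2, C4, C3, C7, C5. For both members the bond changes are the same. C4-C3 is the new bond, joining the two carbons that end the chain on the left-hand side. C9-C5 breaks. C2-C9 rises to a double bond, and C5-C7 rises to a double bond. C4-C2 drops to a single bond, and C7-C3 drops to a single bond. On the left-hand side the group sits on C5, a saturated carbon that also bears C9, C7 and a hydrogen. On the right-hand side the group sits on C5 once more, now a doubly bonded carbon at the end of the labelled chain: on both sides, directly on an atom whose bonds change.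

Reactants and products keep the structures optimised at B3LYP-D3(BJ)/def2-SVP, at whichever level their energy is computed; the four reaction energies are electronic energies, computed for the gas phase; a difference of 1.0 kcal/mol or less is too close to call; above that, the lower reaction energy is the more negative or less positive one; both reaction energies are defined alike: the difference between the reactant and the product, each at its lowest located minimum, with the left-hand side subtracted.

At B3LYP-D3(BJ)/def2-SVP the trifluoromethyl member shows a reaction energy of 0.2 kcal/mol, the isopropyl member one of -2.6 kcal/mol; the two differ by 2.8 kcal/mol, with the isopropyl member the lower.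

Taken at B3LYP-D3(BJ)/def2-TZVP, the reaction energy is -0.6 kcal/mol in the trifluoromethyl member's case and -3.0 kcal/mol in the isopropyl member's, so that the isopropyl member lies 2.4 kcal/mol lower.

Run the isopropyl member's reaction forwards and the trifluoromethyl member's backwards, on paper: the energy of that exchange is the isopropyl member's reaction energy less the trifluoromethyl member's.

The trifluoromethyl member's reaction energy shifts by -0.8 kcal/mol between B3LYP-D3(BJ)/def2-SVP and B3LYP-D3(BJ)/def2-TZVP; the isopropyl member's shifts by -0.4 kcal/mol; that takes the difference from -2.8 kcal/mol to -2.4 kcal/mol: a change of 0.4 kcal/mol.

From 192 reactions of this class 249 pairs were formed and counted: this change of level shifts a reaction energy by 0.5 kcal/mol and the difference within a pair by 0.5 kcal/mol, median sizes; in eight pairs out of ten the difference changes by at most 0.9 kcal/mol; 184 pairs can be ranked at B3LYP-D3(BJ)/def2-SVP, and at B3LYP-D3(BJ)/def2-TZVP the ranking is unchanged in 166, reversed in none and lost, as too close, in 18; this pair was itself counted.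

For a pair of the class that was not counted, the difference at B3LYP-D3(BJ)/def2-SVP is kept as the estimate at B3LYP-D3(BJ)/def2-TZVP, with 0.9 kcal/mol either way covering eight cases out of ten; the lower member stays the lower in 166 of 184 pairs that can be ranked; single reaction energies are shifted no more than differences in this class: 0.5 kcal/mol against 0.5 kcal/mol in the median; agreement between the two settings is counted; the accuracy of either level is a separate matter.

Held against that rule, this pair's difference changes by 0.4 kcal/mol, within the rule's 0.9 kcal/mol; and the isopropyl member keeps the lower reaction energy from B3LYP-D3(BJ)/def2-SVP to B3LYP-D3(BJ)/def2-TZVP.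

How often such an estimate holds was counted on some computed cases of the class; for further cases it may hold less often.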